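`FC(F)(F)[C:5]#[N+:9][S-:4].C/[N:3]=[CH:1]/CC(F)(F)F`

C5-N3 and S4-C1 are the bonds to look for in the reaction as drawn, `FC(F)(F)[C:5]#[N+:9][S-:4].C/[N:3]=[CH:1]/CC(F)(F)F>>C[N:3]1[C:5](C(F)(F)F)=[N:9][S:4][C@@H:1]1CC(F)(F)F`. The step drawn here, read from left to right, is a 1,3-dipolar cycloaddition of a nitrile sulfide to an imine.

Two molecules stand on the left. The nitrile sulfide `FC(F)(F)[C:5]#[N+:9][S-:4]` is an open chain: C5 carries a trifluoromethyl group and is triply bonded to N9, and N9 is bonded to S4. The drawing places a formal positive charge on N9 and a formal negative charge on S4. The imine `C/[N:3]=[CH:1]/CC(F)(F)F` has a double bond between N3 and C1. N3 carries a methyl group, while C1 carries one hydrogen and a methylene group that bears a second trifluoromethyl group.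

One molecule stands on the right, `C[N:3]1[C:5](C(F)(F)F)=[N:9][S:4][C@@H:1]1CC(F)(F)F`, and it has no formal charges. It is a five-membered ring of two carbons, two nitrogens and one sulfur. The new bond C5-N3 joins the nitrile carbon to the imine nitrogen, and the new bond S4-C1 joins the sulfur to the imine carbon. No pair of bonded atoms is parted outright on the way from left to right. C5-N9, triple on the left, is drawn double on the right, and N3-C1 drops to a single bond. C5 now has three bonded neighbours: N9, N3 and the carbon of its trifluoromethyl group. C1 now bears four different groups, namely S4, N3, its hydrogen and its methylene group, and the product is drawn with one defined configuration at that carbon.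

All energies are electronic energies in the gas phase; both levels are run on one set of geometries, from B3LYP-D3(BJ)/def2-SVP; a reaction energy is the difference between the separate, relaxed molecules of the two sides. The reaction energy of this step is -49.5 kcal/mol at B3LYP-D3(BJ)/def2-SVP, -55.3 kcal/mol at ωB97M-V/def2-TZVP: the reaction energy shifts by -5.8 kcal/mol. Within the class, over 69 counted steps, shifts run from -6.8 kcal/mol to -4.4 kcal/mol in eight cases of ten, with a median of -5.4 kcal/mol; this step is among those counted and lies inside that span. As to a further step of the class, take 5.4 kcal/mol off the value at B3LYP-D3(BJ)/def2-SVP, and the result estimates its reaction energy at ωB97M-V/def2-TZVP, usually to within 1.4 kcal/mol, that span's farthest reach from its median; what the margin covers is the shift's spread among the counted steps, not the error of either level. Applied to this step, the rule turns -49.5 kcal/mol into -54.9 kcal/mol (less 5.4 kcal/mol); the value computed at ωB97M-V/def2-TZVP is -55.3 kcal/mol; 0.4 kcal/mol apart, inside the margin.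

How often such an estimate holds was counted on some computed cases of the class; for further cases it may hold less often.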